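The step as drawn is `c1(n(nc(-c2ccncc2)o1)C[N:6](C)Cc1ccc(cc1)Cl)=O.[Br:4][CH2:1]C=C>>C=C[CH2:1][N@+:6](C)(Cc1ccc(Cl)cc1)Cn1nc(-c2ccncc2)oc1=O.[Br-:4]`. On N6 of the substrate sit a methyl group, a chlorobenzyl group and a methylene group that joins N6 to a ring nitrogen. That ring has five members and carries a pyridyl group. On C1 of the allyl bromide sit Br4 and a vinyl group. In the product, N6 carries four carbon groups and a formal positive charge, and Br4 stands apart as bromide. Between the two sides, N6-C1 forms and C1-Br4 breaks. The step is a halide displacement at carbon by a tertiary amine.

How high is the saddle point of this step, and can one number describe that height? Which kind of energy lies behind a quoted barrier, and which zero? For a first answer, barriers start from the separated molecules, in gas-phase electronic energy, unless said otherwise. A neural network potential named OrbMol v2 gave both energies and geometries. In these terms this step has a 25.3 kcal/mol barrier, in electronic energy, above the isolated molecules. The barrier belongs to a single initial conformer.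

The next kind of energy in hand is free energy. The treatment of low modes after Grimme gives each vibration an entropy between that of a harmonic oscillator and that of a free rotor, the softer the vibration the closer to the rotor, while zero-point energy and enthalpy stay harmonic. On that footing, the same saddle point has a 40.9 kcal/mol barrier, in free energy (298 K, 1 atm, low modes treated after Grimme), above the separated molecules. Free energy instead of electronic energy raises the barrier from the separated molecules by 15.6 kcal/mol.

For two partners a further question opens: what happens to the number when the two molecules are taken in contact at the zero, and apart no more? Back in electronic energy, the saddle point has a 33.9 kcal/mol barrier, in electronic energy, above the two partners' complex. From the complex of the two partners the electronic barrier is 8.6 kcal/mol higher than from the separated molecules. In free energy, the calculation assigns it a 36.2 kcal/mol barrier, in free energy, above the two partners' complex. The potential approximates ωB97M-V in def2-TZVPD.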